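In `COC(=O)[CH-:1][S@@+:6](C)[CH2:2][C:8](C)=[CH2:4]>>COC(=O)[C@H:1]([CH2:4][C:8](C)=[CH2:2])[S:6]C`, the bonds to be made and broken are C4-C1, which forms, and C2-S6, which breaks. As drawn, from left to right, this step is a [2,3]-sigmatropic rearrangement of an allylic sulfonium or ammonium ylide. The reactant carries two formal charges on neighbouring atoms: a positive one on S6 and a negative one on C1. S6 is a stereocentre as drawn and holds three carbon substituents: a methyl group, C1 and the methylene carbon C2. C1 bears one hydrogen and the methyl ester group. C2 is bonded to C8, which bears a methyl group and a double bond to the terminal methylene carbon C4. The atoms C1, S6, C2, C8 and C4 form an open chain, and its two ends, C1 and C4, are the atoms that join. In the product, `[CH2:2]=[C:8](C)[CH2:4][C@H:1]([S:6]C)C(=O)OC`, C8-C2 rises to a double bond and C4-C8 drops to a single bond, with C2 now the terminal methylene carbon. C1, a stereocentre as drawn, carries the new bond to C4 in place of its formal charge, and S6 is a neutral thioether sulfur bonded to C1 and its methyl group. Barriers from the reactant at its lowest located minimum, in electronic energy, in the gas phase, on geometries optimised at B3LYP-D3(BJ)/def2-SVP. +9.6 kcal/mol: by so much this step's barrier moves from B3LYP-D3(BJ)/def2-SVP, 8.8 kcal/mol, to ωB97M-V/def2-TZVP, 18.4 kcal/mol. In its class the 67 steps computed alike have a median move of +6.1 kcal/mol; eight of ten moves range from +4.2 kcal/mol to +8.8 kcal/mol: this step lies over the upper end of that span. For a next step computed alike, put the ωB97M-V/def2-TZVP barrier at the B3LYP-D3(BJ)/def2-SVP barrier plus the class's median, allowance 2.7 kcal/mol: among the steps counted the allowance covered eight of ten or more. Taken as it is, this step's barrier at B3LYP-D3(BJ)/def2-SVP misses the one at ωB97M-V/def2-TZVP by 9.6 kcal/mol; counting the median in, the sum is 14.9 kcal/mol, the distance 3.5 kcal/mol: outside the allowance. This step does not belong to the 67 steps counted.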